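`C/[CH:6]=[N:1]/[CH:8]=[C:2](O)[OH:4]`

We start with what is drawn. C6 carries a methyl group and a hydrogen, and it is double-bonded to N1. On its other side N1 is joined to C8, which also carries a hydrogen. C8 is double-bonded to C2, and C2 bears two hydroxyl groups, one of them the O4-H4 group. Here is the step: `C/[CH:6]=[N:1]/[CH:8]=[C:2](O)[OH:4]>>C[CH:6]1[NH:1][CH:8]1[C:2](O)=[O:4]`.

Let us list what has to change. C8-C6 forms. N1-H4 forms and O4-H4 breaks. C6-N1 drops to a single bond, C2-C8 drops to a single bond, and C2-O4 rises to a double bond. The product as drawn has a three-membered ring with the nitrogen in it, and a carboxylic acid group on that ring.

From the structures one would expect the proton to move ahead of the ring closure. The forecaster reasoned that pulling H4 off O4 would push electron density through C2 into C8. The forecaster argued that a protonated N1 would make C6 electrophilic. C8 would then attack C6. The forecaster thought the reach from O4 to N1 geometrically reasonable. Closing the ring should be the more demanding task, and it should sacrifice the conjugation of the open chain. The forecaster expected O4-H4 to change before C8-C6. The forecaster concluded that the transition state would be late, and that the path would run in two stages: proton movement, then ring closure. The forecaster judged that a neutral open chain would be reluctant to close, and it guessed a value for the barrier.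

Now we walk the path from the reactant end. Unless something else is named, an energy here is an electronic energy at B3LYP-D3(BJ)/def2-SVP in the gas phase, and a barrier is counted from the minimum at the reactant end of the path. By bond order is meant the Wiberg bond order in the IAO basis.

We watch C8-C6, N1-H4 and O4-H4, and at 5% of the stretch of the path in which the bonds change the electronic energy at B3LYP-D3(BJ)/def2-SVP in the gas phase is 30.2 kcal/mol above the minimum at the reactant end of the path, with C8-C6 at 2.12 Å (bond order 0.07), N1-H4 at 1.98 Å (0.07), O4-H4 at 0.98 Å (0.78).

Where does the transition state lie? The transition state comes at 49% of the stretch of the path in which the bonds change. For the position of the saddle point, the blind forecast that the transition state would be late does not hold: judged by how far the bond changes have come, the transition state is early.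

How high is that saddle point? The calculation finds a barrier in electronic energy above the minimum at the reactant end of the path at B3LYP-D3(BJ)/def2-SVP in the gas phase that comes to 42.3 kcal/mol. Beside it stands a barrier in electronic energy above the minimum at the reactant end of the path at ωB97M-V/def2-TZVP//B3LYP-D3(BJ)/def2-SVP in the gas phase that comes to 40.0 kcal/mol. The blind forecast of 42.0 kcal/mol for the barrier in electronic energy above the minimum at the reactant end of the path at B3LYP-D3(BJ)/def2-SVP in the gas phase came out 0.3 kcal/mol too low, which counts as a hit.

And do the bonds change together or one after the other? Along the path C8-C6 changes before N1-H4, and along the path O4-H4 and N1-H4 change together. C8-C6 is half changed at 50% of the stretch of the path in which the bonds change, and O4-H4 is half changed at 77% of that stretch. The blind forecast that O4-H4 would change before C8-C6 along the path does not hold: along the path C8-C6 changes before O4-H4. On the shape of the path, the forecast that the path would run in two stages does not hold: along the path the bonds change in one stage.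

We return to C8-C6, N1-H4 and O4-H4, and at 97% of the stretch of the path in which the bonds change the electronic energy at B3LYP-D3(BJ)/def2-SVP in the gas phase is 3.1 kcal/mol below the minimum at the reactant end of the path, with C8-C6 at 1.59 Å (bond order 0.88), N1-H4 at 1.03 Å (0.83), O4-H4 at 1.76 Å (0.07).

At 97% of that stretch the path is not yet at its end: the energy there lies 12.7 kcal/mol above the minimum at the product end of the path. The step carries a reaction energy in electronic energy between the minima at the two ends of the path at B3LYP-D3(BJ)/def2-SVP in the gas phase that comes to -15.8 kcal/mol.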